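In `COc1ccccc1[S@:7](=O)[O:2][CH2:4][C:5]#[CH:1]>>COc1ccccc1[S:7](=O)([CH:1]=[C:5]=[CH2:4])=[O:2]`, S7 is a stereocentre as drawn and carries three groups: an aryl ring with a methoxy group on the carbon adjacent to the sulfur-bearing ring carbon, a terminal oxygen, and the bridging oxygen O2. O2 is bonded to the methylene carbon C4, and C4 to the alkyne carbon C5, whose triple bond runs to the terminal carbon C1, which bears one hydrogen. As drawn, from left to right, this step is a [2,3] rearrangement of a propargyl sulfinate to an allenyl sulfone. The carbon-oxygen bond C4-O2 breaks, and C1-S7 forms as a new bond. At the saddle point the reacting atoms S7, O2, C4, C5 and C1 form a ring of five atoms. C1-C5 drops to a double bond, C5-C4 rises to a double bond, and O2-S7 rises to a double bond. The product has a new allene chain running from C1 through C5 to the methylene end C4; C1 bears one hydrogen and S7, and S7 now bears two doubly bonded oxygens. Gas phase, electronic energies, barriers from the reactant at its lowest located minimum; the geometries come from B3LYP-D3(BJ)/def2-SVP. 31.8 kcal/mol at B3LYP-D3(BJ)/def2-SVP, 26.3 kcal/mol at B3LYP-D3(BJ)/def2-TZVP: this step's barrier moves by -5.5 kcal/mol between the two. The median move among 85 steps of its class computed alike is -6.2 kcal/mol; eight of ten of those steps lie between -7.2 kcal/mol and -5.6 kcal/mol: this step lies over the upper end of that span. The B3LYP-D3(BJ)/def2-TZVP barrier of a next step computed alike is estimated from its B3LYP-D3(BJ)/def2-SVP barrier by adding the class's median, and 1.0 kcal/mol is the allowance: it held in eight of ten or more of these steps. Left as it stands, this step's 31.8 kcal/mol at B3LYP-D3(BJ)/def2-SVP lies 5.5 kcal/mol from its barrier at B3LYP-D3(BJ)/def2-TZVP; counting the median in, the sum is 25.6 kcal/mol, the distance 0.7 kcal/mol: within the allowance; that allowance is the span's longer side from the median: a step can lie beyond the end nearer the median and within the allowance. This step is itself among the 85 steps counted.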